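Drawn as `OC[CH:4](OCn1cc(c(=O)[nH]c1=O)C)CO.O=C1c2c(C([N:6]1[O:7])=O)cccc2>>C(n1c(=O)[nH]c(=O)c(C)c1)O[C:4](CO)CO.c12C([N:6]([OH:7])C(=O)c2cccc1)=O`, the substrate carries at C4 one hydrogen, H4, two hydroxymethyl groups and an ether oxygen. That oxygen is bonded to a methylene group, which in turn is bonded to a ring nitrogen of the heterocycle with its methyl group and two carbonyl groups. In the phthalimide oxyl, O7 is bonded to N6 alone, and N6 stands between two carbonyl carbons of the imide ring, which is fused to a benzene ring. The radical centre is drawn on O7 left of the arrow and on C4 right of it. H4-O7 forms and C4-H4 breaks. The drawing shows a hydrogen atom transfer to the phthalimide N-oxyl radical. How long are the two bonds to H4 at the transition state? That structure has 1.25 Å for H4-O7 and 1.30 Å for C4-H4 in the transition structure. For comparison, the reactant side has C4-H4 at 1.09 Å at the path's reactant end, and the product side has H4-O7 measuring 0.99 Å at the path's product end. And N6-O7, drawn as a single bond on both sides: does its length differ among the three structures? The computation finds an N6-O7 separation of 1.25 Å at the path's reactant end, an N6-O7 distance of 1.33 Å in the transition state and an N6-O7 distance of 1.36 Å in the path's last minimum. How large is the barrier, and where do the products lie in energy? Both energies and geometries rest on OrbMol v2, which is a neural network potential. The potential approximates ωB97M-V/def2-TZVPD. Each electronic energy carries a correction from a small network trained on like steps at the potential's target DFT level. Here, counting starts at the complex of both partners, in gas-phase electronic energy. The climb to the transition state comes out as a barrier of 21.5 kcal/mol. The products stand at a reaction energy of 13.1 kcal/mol, between the two end minima, where the products lie together as one complex. The start is one located arrangement of the partners, in one conformer, which need not be the lowest. Zero-point energy is not part of the electronic energies, while a hydrogen moves in this step. The drawing leaves out a hydrogen bond from a hydroxyl hydrogen that stays on its atom to a carbonyl oxygen (two bonds from N6), present at the saddle point and at the end.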